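What can be read off the drawing before any energy is asked for? In `C[C:3](=[O:6])[CH:8]=[C:4]=[O:1]` the ketene carbon C4 carries O1 and is joined through C8 to the acetyl carbon C3, which bears a methyl group and O6. In `C/[N:2]=[CH:9]/c1ccc(F)cc1` the nitrogen N2 carries a methyl group, and C9 carries a ring with a fluorine at its remote end. The product `C[C:3]1=[CH:8][C:4](=[O:1])[N:2](C)[C@@H:9](c2ccc(F)cc2)[O:6]1` is a six-membered ring. To reach it, C4-N2 forms and O6-C9 forms, while C3-C8 rises to a double bond and C9-N2, C3-O6 and C4-C8 drop to single bonds.

How high would the climb be, judged from that alone? The forecaster reasoned that the ketene carbon should be strongly electrophilic beside the acetyl group, so that the lone pair on nitrogen should attack it readily. It reasoned that the methyl group on nitrogen should make the imine a good donor. It expected an easy addition, yet one with a clear barrier. For the reaction energy, the forecaster argued that turning a ketene into an amide should pay well, and that two new sigma bonds should replace the cumulene and the imine double bond.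

Which number is meant by the barrier? A convention has to come before the answer: unless something else is named, an energy here is an electronic energy at ωB97M-V/def2-TZVP on geometries from B3LYP-D3(BJ)/def2-SVP in the gas phase, and a barrier is counted from the separated molecules. On that footing the saddle point stands at a 0.6 kcal/mol barrier in electronic energy above the separated molecules at ωB97M-V/def2-TZVP//B3LYP-D3(BJ)/def2-SVP in the gas phase. The blind forecast of 12.0 kcal/mol for the barrier in electronic energy above the separated molecules at ωB97M-V/def2-TZVP//B3LYP-D3(BJ)/def2-SVP in the gas phase was 11.4 kcal/mol too high. On the other side of the step lies a reaction energy of -35.6 kcal/mol in electronic energy between the separate, relaxed molecules of the two sides at ωB97M-V/def2-TZVP//B3LYP-D3(BJ)/def2-SVP in the gas phase. As for this second quantity, the blind forecast of -35.0 kcal/mol for the reaction energy in electronic energy between the separate, relaxed molecules of the two sides at ωB97M-V/def2-TZVP//B3LYP-D3(BJ)/def2-SVP in the gas phase was 0.6 kcal/mol too high, which counts as a hit.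

What does the kind of energy change? For the vibrational ground level, going from electronic energy to electronic energy with zero-point energy at B3LYP-D3(BJ)/def2-SVP in the gas phase moves the barrier, counted from the separated molecules, by 1.0 kcal/mol, which counts as about the same. The enthalpy of activation is the difference in heat content between the saddle point and the starting point, thermal terms included. The computed frequencies lead to a 1.4 kcal/mol barrier in enthalpy above the separated molecules at ωB97M-V/def2-TZVP//B3LYP-D3(BJ)/def2-SVP in the gas phase. For the free energy, going from electronic energy to free energy (harmonic, 1 atm) at B3LYP-D3(BJ)/def2-SVP in the gas phase raises the barrier, counted from the separated molecules, by 12.8 kcal/mol. With the soft vibrations handled separately, the calculation finds a 14.9 kcal/mol barrier in free energy (low modes after Grimme, 1 atm) above the separated molecules at ωB97M-V/def2-TZVP//B3LYP-D3(BJ)/def2-SVP in the gas phase. At the other standard state the same treatment yields a 13.1 kcal/mol barrier in free energy (low modes after Grimme, 1 M) above the separated molecules at ωB97M-V/def2-TZVP//B3LYP-D3(BJ)/def2-SVP in the gas phase.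

From where is all this counted? The two molecules can meet in a complex ahead of the saddle point, and from that zero the optimised structures give an 8.2 kcal/mol barrier in electronic energy above the complex of the two partners at ωB97M-V/def2-TZVP//B3LYP-D3(BJ)/def2-SVP in the gas phase. The free energy from the same zero comes out as an 8.7 kcal/mol barrier in free energy (low modes after Grimme, 1 atm) above the complex of the two partners at ωB97M-V/def2-TZVP//B3LYP-D3(BJ)/def2-SVP in the gas phase.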